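`C1C[N+:7]([O-:4])=[CH:5]C1.c1coc([C:6]#[CH:3])n1>>c1coc([C:6]2=[CH:3][C@H:5]3CCC[N:7]3[O:4]2)n1`

`C1C[N+:7]([O-:4])=[CH:5]C1.COC(=O)C[C:6]#[CH:3]>>COC(=O)C[C:6]1=[CH:3][C@@H:5]2CCC[N:7]2[O:4]1`

The pair shown is made of two reactions of a single class: each time, from left to right as drawn, a 1,3-dipolar cycloaddition of a nitrone to an alkyne.

The left-hand side of the oxazol-2-yl member and of the (methoxycarbonyl)methyl member holds the same nitrone, a five-membered ring in which N7 bears O4 and is double-bonded to C5, with a positive formal charge on N7 and a negative one on O4. Beside it stands a terminal alkyne, with hydrogen on C3 and the varied group on C6. The right-hand side of each member is a single bicyclic molecule: a new five-membered ring of O4, N7, C5, C3 and C6 is fused to the nitrone's former ring through N7 and C5. Two bonds form in each reaction, C5-C3 and O4-C6. C5-N7 drops to a single bond, the triple bond C3-C6 becomes a double bond, and the formal charges on N7 and O4 are gone. The one group changed stands on C6 on both sides, an atom whose bonds change. In the oxazol-2-yl member, C6 carries an oxazole ring through the ring carbon between its oxygen and nitrogen. In the (methoxycarbonyl)methyl member, C6 carries a methylene carbon, which bears the ester group.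

Lower means more negative or less positive, and a lower member is named only where the two differ by more than 1.0 kcal/mol; the structures of reactants and products were optimised once, at B3LYP-D3(BJ)/def2-SVP, and their harmonic frequencies come from that level too; the four reaction energies are computed at B3LYP-D3(BJ)/def2-SVP for the gas phase; a reaction energy is, for both members, the difference between the separate, relaxed molecules of the two sides, left-hand side subtracted from right-hand side; in the free energies the temperature is 298.15 K and each molecule is an ideal gas at 1 atm; a product that is one molecule has less free motion than the two reactants had, and only the free energy counts that loss of entropy. For the reaction energy in electronic energy the calculation returns -51.1 kcal/mol for the oxazol-2-yl member and -53.1 kcal/mol for the (methoxycarbonyl)methyl member: the (methoxycarbonyl)methyl member is lower in reaction energy by 2.0 kcal/mol. The oxazol-2-yl member's reaction energy in free energy amounts to -34.3 kcal/mol, the (methoxycarbonyl)methyl member's to -35.5 kcal/mol: the (methoxycarbonyl)methyl member is lower in reaction energy by 1.2 kcal/mol. Subtracting the oxazol-2-yl member's reaction energy from the (methoxycarbonyl)methyl member's gives the energy of a formal exchange: the (methoxycarbonyl)methyl member's reaction forwards, the oxazol-2-yl member's backwards. The step from electronic energy to free energy changes the reaction energy of the oxazol-2-yl member by +16.8 kcal/mol and that of the (methoxycarbonyl)methyl member by +17.6 kcal/mol: the difference goes from -2.0 kcal/mol to -1.2 kcal/mol, a change of 0.8 kcal/mol. The count for this class covers 480 pairs built from 459 reactions: a reaction energy shifts by 16.8 kcal/mol in the median, a difference by 0.5 kcal/mol (sizes only); eight in ten differences change by 1.1 kcal/mol at most; ranking is possible in electronic energy for 313 pairs: in free energy the ranking comes out the same in 283, opposite in none, too close to call in 30; this pair was itself counted for the class. If a further pair from the class is to be judged, carry the difference in electronic energy over unchanged; eight times out of ten the difference in free energy lies within 1.1 kcal/mol of that; the lower member stays the lower in 283 of 313 pairs that can be ranked; for a single reaction energy the median shift is 16.8 kcal/mol: at least twice a difference's 0.5 kcal/mol; whether the harmonic treatment is right in itself, these counts do not say. In this pair the difference changes by 0.8 kcal/mol, within the rule's 1.1 kcal/mol; the ranking is the same both times: the (methoxycarbonyl)methyl member lies lower in electronic energy and in free energy.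

How often such an estimate holds was counted on some computed cases of the class; for further cases it may hold less often.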